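`C[N-:3][N+:6]#[C:4]C(F)(F)F.CC[C:1](C)=[CH2:2]`

Start with the ring: at the saddle point of this step the reacting atoms C1, C2, N3, N6 and C4 form a ring of five atoms, and every bond that changes lies in it. Here is the reaction as drawn: `C[N-:3][N+:6]#[C:4]C(F)(F)F.CC[C:1](C)=[CH2:2]>>CC[C@:1]1(C)[C:4](C(F)(F)F)=[N:6][N:3](C)[CH2:2]1`.

What are you looking at on the left? Two molecules. One is a three-atom chain, N3 joined to N6 and N6 joined to C4. N3 bears a methyl group and a formal negative charge, N6 bears a formal positive charge and is triply bonded to C4, and C4 carries the trifluoromethyl group. The other molecule is an alkene with a terminal double bond: C2 is a methylene end, and C1 carries a methyl group and an ethyl group.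

Which atoms have to meet? Read the product on the right. It has a five-membered ring, with C1 joined to C4 and C2 joined to N3. So each end of the chain takes one end of the double bond: C4 goes to the substituted carbon C1, and N3 goes to the methylene carbon C2.

How many bonds form? Two, C4-C1 and N3-C2, in the same step. And the multiple bonds? C1-C2 drops to a single bond. C4-N6 drops to a double bond, the one double bond of the product's ring, and C4 keeps its trifluoromethyl group. N3-N6 is drawn single on both sides of the arrow. The formal charges on N3 and N6 are gone in the product, where N3 has three single bonds, to its methyl group, to N6 and to C2. In the product C1 has four carbon neighbours, the methyl group, the ethyl group, C2 and C4, and it is drawn with one configuration at this stereocentre.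

What does it cost to reach that saddle point?

Each number in a solvent rests on single points at the gas-phase geometries, in electronic energy at B3LYP-D3(BJ)/def2-SVP, and is set against the gas phase; the barrier is counted from the complex of the two partners; up to 0.5 kcal/mol counts as about the same.

For this step the calculation gives a barrier of 10.2 kcal/mol in the gas phase.

With the conductor-like model, acetonitrile raises the barrier by 1.3 kcal/mol; toluene raises it by 0.7 kcal/mol.

With SMD, acetonitrile raises the barrier by 1.7 kcal/mol; toluene raises it by 1.1 kcal/mol.

For each solvent the two continuum models, the conductor-like one and SMD, give barriers within 0.5 kcal/mol of each other.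

By charge is meant the IAO charge.

The labelled atoms are C1 and C2 of the alkene and N3, N6 and C4 of the chain; at them C4-C1 and N3-C2 form, C1-C2 drops to a single bond and C4-N6 drops to a double bond.

At the transition state the labelled atoms bear 0.21 e less charge, signs aside, than at the reactant end of the path.

Of every 100 steps computed alike whose labelled atoms bear over 0.10 e less charge, signs aside, at the transition state, acetonitrile in the conductor-like model lowers the barrier in 31, leaves it about the same in 36 and raises it in 33: this step is one of the 33 with the higher barrier; in SMD acetonitrile raises this step's barrier.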